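Here is today's reaction on the board: `C1CCCCN1C(/[CH:9]=[CH:3]/c1ccccc1OC)=O.[cH:5]1o[cH:8][cH:6][cH:2]1>>C1CCCN(C1)C(=O)[C@@H:9]1[C@@H:5]2[CH:2]=[CH:6][C@@H:8](O2)[C@H:3]1c1ccccc1OC`. The forecaster thought the furan would be a poor diene, since the reaction would sacrifice the stabilization of its aromatic ring. The forecaster had the drawings, the changing bonds, the method and the questions, and no number.

What about the alkene partner? The forecaster argued that it would be a weak dienophile too. It reasoned that nitrogen donation into the carbonyl group would dampen the pull of the piperidine amide on the alkene. It thought the ortho-methoxyphenyl group at C3 would add electron density. It also expected the conjugation of that group with the alkene to be lost at the transition state. All of this was expected to push the barrier up.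

And what would push the other way? The forecaster reasoned that electronic energies counted from separated molecules would include no entropy penalty. It also expected dispersion contact between the furan and the aryl or piperidine groups to lower the value. The forecaster inferred its barrier from these two sides.

Now you ask the same of the geometry: which forming bond should be the shorter? The forecaster reasoned that the electron density of the furan would flow into C3, the carbon beta to the carbonyl group. It expected the developing negative charge to sit next to the amide at C9. That should put more bond formation at C3. The forecaster thought the aryl group at C3 would oppose this preference. The forecaster concluded that C3-C8 would be the shorter forming bond and that C9-C5 would be the longer one.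

Now read the drawing for yourself. C3-C8 and C9-C5 form, and the product is an oxygen-bridged bicycle. C3-C9, C8-C6 and C2-C5 turn into single bonds, and C6-C2 becomes double.

As drawn, the step is a Diels-Alder reaction. The energies and coordinates stem from OrbMol v2, which is a neural network potential. The potential imitates ωB97M-V with def2-TZVPD. Energies and geometries both carry a correction from a small network taught on like steps at the potential's target DFT level. Gas-phase electronic energy is meant, measured from the separated molecules.

So how high does the barrier lie? The computation finds a 19.1 kcal/mol barrier; the blind forecast of 21.0 kcal/mol for the barrier turned out 1.9 kcal/mol too high. For the step as a whole, you can write down a -10.7 kcal/mol reaction energy between the separated, relaxed molecules of the two sides. The path started from one initial conformer.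

Now turn to the bonds. GFN2-xTB yielded the Wiberg bond orders and the charges. What do the ring bonds of the furan look like at the saddle point? You find a bond order of 1.29 for C8-C6 at the transition state, a bond order of 1.56 for C6-C2 and a bond order of 1.30 for C2-C5. The alkene of the substrate contributes a bond order of 1.39 for C3-C9. Next to these stand a bond order of 0.40 for C3-C8 and a bond order of 0.35 for C9-C5.

What do the new bonds look like in the bicycle? There you have C3-C8 of length 1.57 Å at the product end and C9-C5 measuring 1.57 Å at the product end.

Now return to the saddle point for the two lengths you have been waiting for. The optimised structure shows a C3-C8 length of 2.04 Å in the transition state, and the guess of 2.10 Å for C3-C8 came out 0.06 Å too long. Its partner bond shows C9-C5 at 2.16 Å at the transition state, and the guess of 2.28 Å for C9-C5 lay 0.12 Å too long. The carbonyl group on the alkene lies under the diene (endo), and the other approach is not told here.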